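In `N#Cc1ccc([C@@H:8]2[CH:7]=[CH:3][CH2:5][C:6](=O)[O:1]2)cc1>>N#Cc1ccc(/[CH:8]=[CH:7]/[CH:3]=[CH2:5])cc1.O=[C:6]=[O:1]`, two bonds have to break, C5-C6 and C8-O1, and no bond forms between atoms that start apart. Everything else is a change of bond order along the same ring. The reactant `N#Cc1ccc([C@@H:8]2[CH:7]=[CH:3][CH2:5][C:6](=O)[O:1]2)cc1` is a six-membered lactone whose ring runs O1, C6, C5, C3, C7, C8 and back to O1. C6 is the carbonyl carbon of the ester group, with its second oxygen outside the ring and unlabelled. C5 is a methylene group between C6 and C3. C3 and C7 share the one carbon-carbon double bond of the ring. C8 is a stereocentre, bearing a hydrogen, O1, C7 and the para-cyanophenyl ring. Cutting C5-C6 and C8-O1 opens the ring at two places and leaves two fragments. One fragment is O1, C6 and the carbonyl oxygen. Here O1-C6 rises to a double bond, and the fragment leaves as carbon dioxide, `O=C=O`. The other fragment is the four-carbon chain C8, C7, C3, C5, with the aryl ring still on C8. In this chain C5-C3 rises to a double bond, C7-C8 rises to a double bond, and C3-C7 drops to a single bond. The diene `[CH2:5]=[CH:3]/[CH:7]=[CH:8]/c1ccc(C#N)cc1` has C5 as its methylene end and the aryl ring on C8. No hydrogen moves: C5 keeps two, and C3, C7 and C8 keep one each. All six bonds of the ring change: two are cut, three rise to double bonds and one drops to a single bond. C8 ends as an alkene carbon, so the stereocentre of the reactant is gone. The cyano group and the benzene ring keep their bonds as drawn.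

Each number in a solvent rests on single points at the gas-phase geometries, in electronic energy at B3LYP-D3(BJ)/def2-SVP, and is set against the gas phase; the barrier is counted from the minimum at the reactant end of the path; up to 0.5 kcal/mol counts as about the same. The calculation gives this step a barrier of 32.1 kcal/mol in the gas phase. For acetonitrile, the conductor-like model lowers the barrier by 3.8 kcal/mol; SMD lowers it by 3.2 kcal/mol. For toluene, the conductor-like model lowers the barrier by 1.9 kcal/mol; SMD lowers it by 1.4 kcal/mol. In the conductor-like model the barrier comes out 1.9 kcal/mol lower in acetonitrile than in toluene. By charge is meant the IAO charge. The labelled atoms are the ring atoms O1, C6, C5, C3, C7 and C8 of the lactone as drawn: C5-C6 and C8-O1 break, O1-C6, C5-C3 and C7-C8 rise to double bonds, and C3-C7 drops to a single bond. The labelled atoms bear about as much charge, whatever its sign, at the transition state as at the reactant end of the path. Of every 100 steps computed alike whose labelled atoms bear about as much charge, signs aside, at the transition state, acetonitrile in the conductor-like model lowers the barrier in 54, leaves it about the same in 33 and raises it in 13: this step is one of the 54 with the lower barrier; in SMD acetonitrile lowers this step's barrier. On the same geometries the more reliable ωB97M-V/def2-TZVP gives this step a gas-phase barrier of 39.5 kcal/mol.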